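In `CC(C)/[C:5](=[C:8](\C)[N-:1][N+:2]#[C:6]C)[CH3:4]>>CC(C)[C:5](/[C:8](C)=[N:1]\[N:2]=[CH:6]\C)=[CH2:4]`, C6 carries a methyl group, and C4 is itself the carbon of a methyl group on C5, where an isopropyl group also sits. C8, the vinyl carbon bonded to N1, carries a further methyl group. The step drawn here, read from left to right, is a [1,6] shift of hydrogen from a methyl group, cis to the dipole on the far carbon of the vinyl group, to the nitrile carbon of an N-vinyl nitrile imine, giving an azine. This shift is one of two rival steps of this nitrile imine, and this calculation does not show it to beat the other, ring closure to a 4H-pyrazole. The reactant `C[C:6]#[N+:2][N-:1]/[C:8](C)=[C:5](\[CH3:4])C(C)C` is a neutral molecule with separated formal charges: N1 bears the negative charge and N2 the positive one. As drawn, it has a triple bond between N2 and C6 and a double bond between C5 and C8. The chain from C4 to C6 runs through C5, C8, N1 and N2, which makes six atoms. The product `[CH2:4]=[C:5](/[C:8](C)=[N:1]\[N:2]=[CH:6]\C)C(C)C` bears no formal charges. On the product side the H4-C6 bond is new, and the H4-C4 bond is gone, which leaves C4 as a methylene end. C4-C5 rises to a double bond. C5-C8 drops to a single bond. C8-N1 rises to a double bond. N2-C6, drawn triple in the reactant, is drawn double in the product. Three double bonds alternate along the chain of the product: C4-C5, C8-N1 and N2-C6. The class is one in which one molecule becomes another; both reaction energies are differences between the reactant and the product, each at its lowest located minimum, product side less reactant side; energies, geometries and harmonic frequencies alike come from B3LYP-D3(BJ)/def2-SVP, gas phase; free energies are for ideal gases at 298.15 K, each species at 1 atm; the entropy term of a correction is minus that temperature times the change of entropy, so a loss of entropy gives it a plus sign. This step's reaction energy is -20.1 kcal/mol in electronic energy and -20.7 kcal/mol in free energy: a correction of -0.6 kcal/mol. As many molecules come out as went in, so free motion is neither won nor lost to speak of: the entropy term alone comes to -0.4 kcal/mol; beside the entropy term stands -0.2 kcal/mol of zero-point energy and thermal enthalpy. Over all 17,607 computed steps in which one molecule becomes another, whatever their class, none larger than 26 non-hydrogen atoms, the corrections centre on a median of +0.1 kcal/mol, with four in five between -1.6 kcal/mol and +3.1 kcal/mol; for any such step of a class not counted here the rule by the count of molecules lets the electronic reaction energy stand as the estimate; margin 3.0 kcal/mol. Counting this class alone, 99 steps give a median correction of +1.4 kcal/mol, four in five between +0.6 kcal/mol and +2.5 kcal/mol; this step's own correction lies under that range. On a further step of the class the estimate of the reaction energy in free energy is its electronic reaction energy plus 1.4 kcal/mol, with a margin of 1.1 kcal/mol, which is that range's greatest distance from the median and holds at least four in five of the counted corrections; it is the correction's spread that the margin measures: how accurate the reaction energy is at this level is another matter; a class whose margin is over half of its median (1.1 kcal/mol on 1.4 kcal/mol) settles the correction's sign in four cases of five and leaves its size between +0.6 kcal/mol and +2.5 kcal/mol: the sign carries over, the amount does not. On this step the rule by the count of molecules adds nothing: -20.1 kcal/mol against -20.7 kcal/mol computed, 0.6 kcal/mol apart, inside the count's margin of 3.0 kcal/mol. Worked with the class's median, -20.1 kcal/mol plus 1.4 kcal/mol comes to -18.7 kcal/mol, which lies 2.0 kcal/mol from the computed -20.7 kcal/mol, outside the class's margin of 1.1 kcal/mol; the nearer estimate is the one by the count of molecules. B3LYP-D3(BJ)/def2-SVP puts this step's electronic reaction energy too high: on the same geometries ωB97M-V/def2-TZVP gives -28.7 kcal/mol.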